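B: How close do the two reacting carbons come at the transition state, and what does reaching it cost?

A: Here is the step as drawn: `N(C([C@H]1N(C([C@@H](NC(=O)OC2CCCC2)C(C)(C)C)=O)C[C@@H](C1)n1ccnn1)=O)[C:1]1C[C@H]1C=C.[CH2:6]=[CH:5]C(=O)OC>>C(N1C[C@@H](C[C@H]1C(=O)N[C@@:1]1(C[C@H]1C=C)[CH2:6][CH:5]C(=O)OC)n1nncc1)([C@H](C(C)(C)C)NC(OC1CCCC1)=O)=O`.

A: What happens here is an attack of a carbon radical on an alkene that bears an acceptor group.

B: Which bonds change?

A: One bond forms, C1-C6, and C6-C5 becomes single.

B: What sits around those atoms?

A: The substrate holds a three-membered carbon ring, and one ring carbon carries a vinyl group. C1 is another member of that ring and bears the amide nitrogen. In the methyl acrylate, C5 bears the ester group and C6 is the methylene end.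

B: And in the product?

A: C1 has four bonds to carbon and nitrogen, and C5 is drawn as the radical carbon beside the ester group.

B: How long are the two bonds at the transition state?

A: The computed structure has a C1-C6 distance of 2.31 Å at the saddle and C6-C5 at 1.35 Å in the transition structure.

B: What does C6-C5 measure on either side of that structure?

A: The computation finds C6-C5 at 1.33 Å at the start of the path and C6-C5 at 1.49 Å at the product end of the path.

B: And the new bond in the product?

A: That one stands as C1-C6 at 1.51 Å at the path's end.

B: Now the cost. How high is the climb?

A: Here the scale is gas-phase electronic energy, from the two partners' complex. Energies and geometries rest on OrbMol v2, which is a neural network potential. This step has a barrier that comes to 5.4 kcal/mol. The barrier starts from one conformer and arrangement of the partners, and a lower one is not ruled out.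

B: And where does the step come out in energy?

A: The calculation places it at a reaction energy of -32.7 kcal/mol between the two end minima. The potential was trained to match ωB97M-V/def2-TZVPD.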